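Start with the drawing, and read off the groups that sit on the reacting atoms: `C=[C:2](C)[N:6](O)[C:1](=[O:3])[NH2:5]>>C=[C:2](C)[NH2:5].O[N:6]=[C:1]=[O:3]`. Sorted by what happens to the bonds, this step stands with steps that start from one molecule, from a public data set, recomputed at one level, in which likewise a carbon-nitrogen bond forms, two carbon-nitrogen bonds break and a carbon-nitrogen single bond becomes a double bond. Of a structure only the changing bonds, and which of them have an atom in common, decide on membership; 10 non-hydrogen atoms is the largest member's size.

What do you see in the reactant, `C=[C:2](C)[N:6](O)[C:1]([NH2:5])=[O:3]`? It is a urea. C1 is the carbonyl carbon, double-bonded to O3, and it carries the amino group, N5, on one side and N6 on the other. N6 bears three groups: the carbonyl carbon C1, a hydroxyl group and C2. And what sits on C2? You find a methyl group and a methylene end, the latter joined to C2 by a double bond, which makes this an isopropenyl group on nitrogen.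

Which bonds change? N6-C2 breaks, C1-N5 breaks, C2-N5 forms, and N6-C1 rises to a double bond. At the saddle point C2, N5, C1 and N6 form a ring of four atoms, and O3 lies outside it.

What do you have at the end? You have two molecules: `C=[C:2](C)[NH2:5]`, with the amino group now on C2, and `[O:3]=[C:1]=[N:6]O`, an isocyanate in which C1 now bears two atoms, N6 and O3.

Measured from the minimum at the reactant end of the path, the two barriers share one level, B3LYP-D3(BJ)/def2-SVP in the gas phase, which also gave geometries and harmonic frequencies; in this class one molecule passes through the saddle point. A barrier with zero-point energy is the electronic barrier plus the change in the energy that vibrations retain at absolute zero. A correction of -2.1 kcal/mol leads from this step's barrier of 75.6 kcal/mol in electronic energy to 73.5 kcal/mol with zero-point energy. Among 156 steps of this class the correction runs from -3.6 kcal/mol to -1.6 kcal/mol in four cases of five, with -2.5 kcal/mol as its median; the step told here lies inside that range. Taking 2.5 kcal/mol off the electronic barrier of each of these steps gave the one with zero-point energy to within 1.1 kcal/mol in at least four cases in five: the margin to keep. The rule's answer for this step is 73.1 kcal/mol, the calculated barrier 73.5 kcal/mol; they part by 0.4 kcal/mol: inside the margin.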